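How high is the barrier for this amide to turn about its central bond? The answer begins with the drawing.

`Cc1c[c:5](C)[c:6]([NH:2][C:7]([C:1](C)(C)CCCc2ccc(CC(C)C)cc2)=[O:3])c2c1CC(C)(C)O2`

The moving part is C7-N2: N2 carries H2 and the aryl carbon C6, while C7 carries O3 and the quaternary carbon C1. The motion is a rotation around the bond from carbon to nitrogen in an N-aryl amide. The aryl ring holds the methyl-bearing C5 on one side of C6 and, on the other, a carbon bonded to the oxygen of a fused ring. The origin of geometries and energies is the neural network potential OrbMol v2.

The forecaster took C7-N2 as a secondary amide bond with partial double character and reasoned that the barrier came mostly from losing overlap between the nitrogen lone pair and the carbonyl as the bond twisted. It judged the start comfortable, with C6 on the oxygen side and the small H2 facing the large C1, perhaps helped by a weak contact between H2 and the ring oxygen. The end put the aryl ring against the fully substituted C1, and it reasoned that the ortho substituents on both sides already held the ring nearly perpendicular to the amide plane, letting its flat face meet C1 and easing the clash. The tertiary group and the ring still stayed crowded, so it placed the end clearly uphill, further than in an unhindered amide. With the twisted ring offering little competing conjugation, it kept the barrier near that of an ordinary secondary amide in the gas phase, trimmed a little by strain relief at the saddle. At the saddle it pictured the nitrogen pyramidalising and C7-N2 stretching toward a single bond.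

Both ends of the path are minima. The side of O3 is held by C6 in the starting form and by H2 in the final form. Values are gas-phase electronic energy, measured from the first minimum. The computation returns a climb of 11.6 kcal/mol to the saddle point. The path began from a single starting conformer. For the barrier the guess was 18.0 kcal/mol, 6.4 kcal/mol too high. The second minimum sits 3.8 kcal/mol above the first. The guess of 6.0 kcal/mol for end minus start came out 2.2 kcal/mol too high. The same profile gives a barrier of 7.8 kcal/mol for the way back. The potential was trained to match ωB97M-V in def2-TZVPD.

The geometry along the path reads as follows. C7-N2 goes from 1.37 Å in the starting form to 1.46 Å at the top of the barrier and to 1.38 Å in the final form. On the axis at the saddle point the forecaster said 1.44 Å, which is 0.02 Å too short. In the starting form the sum of the three bond angles at N2 is 359°, at the top of the barrier about 335°, in the final form 355°. In the starting form the dihedral angle O3-C7-N2-H2 is about 170°, at the top of the barrier 61°, in the final form about 0°. The torsion angle O3-C7-N2-C6 reads -65° at the top of the barrier, against about 5° in the starting form and about -155° in the final form. At the top of the barrier both groups on N2 lean toward O3, one on each face of the carbonyl plane. At the top of the barrier C7-C1 comes to 1.52 Å; it is 1.53 Å in the starting form and 1.54 Å in the final form. C6-N2 turns as well on the way. At the top of the barrier the departure from flat about C6-N2 comes to about 25°; it is about 60° in the starting form and about 60° in the final form. Only one of the two paths over the top was followed.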